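Student: What happens to the bonds in this step, and how much does its barrier depend on the kind of calculation?

Tutor: Take the reaction as drawn: `C[NH:4]O.C[CH2:9][C:3](=O)O>>C[CH3:9].C[N:4](O)[C:3](=O)O`. A carbon-hydrogen bond forms, a carbon-nitrogen bond forms, a carbon-carbon bond breaks and a hydrogen-nitrogen bond breaks: this step and the other members of its class, steps that start from two molecules, taken from a public data set and computed anew, share this pattern of bonds. Of a structure only the changing bonds, and which of them have an atom in common, decide on membership; 10 non-hydrogen atoms is the largest member's size.

Look at what sits on the reacting atoms. In `C[NH:4]O`, the nitrogen N4 carries a methyl group, a hydroxyl group and the hydrogen H4, its only hydrogen. The other molecule, `C[CH2:9][C:3](=O)O`, is propanoic acid. Its carboxyl carbon C3 bears a carbonyl oxygen and a hydroxyl oxygen and has no hydrogen. C3 is joined to the methylene carbon C9, which carries a methyl group and two hydrogens of its own. Neither molecule has a formal charge as drawn.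

The N4-H4 bond breaks, the C9-C3 bond breaks, the C9-H4 bond forms and the C3-N4 bond forms. At the saddle point, C9, C3, N4 and H4 form a ring of four atoms. In the products, C9 bears the former H4 and belongs to ethane, `CC`, while N4 bears the carboxyl group through C3, in `CN(O)C(=O)O`.

Geometries from B3LYP-D3(BJ)/def2-SVP; on them electronic energies in the gas phase, barriers from the separated molecules. Between B3LYP-D3(BJ)/def2-SVP and ωB97M-V/def2-TZVP this step's barrier moves by +7.8 kcal/mol: from 63.7 kcal/mol to 71.5 kcal/mol. The 90 steps of its class computed alike show +7.3 kcal/mol in the median for that change, eight of ten between +3.6 kcal/mol and +8.7 kcal/mol: this step lies inside that span. For a next step computed alike expect the barrier at ωB97M-V/def2-TZVP within 3.7 kcal/mol of its barrier at B3LYP-D3(BJ)/def2-SVP plus the class's median: eight of ten or more of the counted steps lay inside. With nothing added this step's barriers at B3LYP-D3(BJ)/def2-SVP and at ωB97M-V/def2-TZVP lie 7.8 kcal/mol apart; adding the median gives 71.0 kcal/mol and leaves 0.5 kcal/mol: within the allowance. This step is itself among the 90 steps counted.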